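The reaction as drawn, `O=[C:2]1[CH:5]=[C:6](c2ccco2)[C@H:8]1F>>O=[C:2]=[CH:5]/[C:6](c1ccco1)=[CH:8]/F`, puts a fluorine and a hydrogen on C8, a furan ring on C6, a hydrogen on C5 and a carbonyl oxygen on C2. The step drawn here, read from left to right, is an electrocyclic ring opening of a cyclobutenone to a vinylketene. The reactant is a single molecule, and its four-membered ring is made up of C2, C5, C6 and C8. C2 is the ketone carbon of that ring, bonded to C5 on one side and to C8 on the other. C5 and C6 share the ring's carbon-carbon double bond, and the furan ring is attached to C6 through the carbon next to the furan oxygen. C8 is the one saturated ring carbon; it is a stereocentre, drawn with a defined configuration, and its four neighbours are C2, C6, fluorine and hydrogen. Fluorine and furan thus stand on adjacent ring atoms, C8 and C6. The bonds of the furan ring and the bond to the carbonyl oxygen are drawn alike on both sides of the arrow. All four bonds that change belong to the four-membered ring. C2-C8 breaks, and no new sigma bond forms anywhere, so the ring is lost and reactant and product are isomers. C2-C5 rises to a double bond, C5-C6 drops to a single bond, and C6-C8 rises to a double bond. The product, `O=[C:2]=[CH:5]/[C:6](=[CH:8]/F)c1ccco1`, is an open chain: new in it are the ketene unit, in which C2 bears the oxygen and C5 through two double bonds, and the alkene in which C8 bears fluorine and hydrogen and C6 keeps the furan ring. The stereocentre at C8 is gone, and the new C6-C8 double bond is drawn with a defined geometry. The geometries come from B3LYP-D3(BJ)/def2-SVP; the barriers, electronic energies in the gas phase, count from the reactant at its lowest located minimum. At B3LYP/def2-SVP this step's barrier is 22.8 kcal/mol, at B3LYP-D3(BJ)/def2-SVP 22.2 kcal/mol: a move by -0.6 kcal/mol. In its class, 578 steps computed alike, the same change comes to -0.5 kcal/mol in the median and to between -1.3 kcal/mol and +0.1 kcal/mol in eight of ten: this step lies inside that span. Between B3LYP/def2-SVP and B3LYP-D3(BJ)/def2-SVP the class's median move is small, -0.5 kcal/mol: on a next step of this class computed alike it is the allowance that counts: 0.8 kcal/mol around the barrier at B3LYP/def2-SVP with the median added, as in eight of ten or more of these steps. This step's own sum, 22.3 kcal/mol, misses its barrier at B3LYP-D3(BJ)/def2-SVP by 0.1 kcal/mol: within the allowance.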